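`O=[C:1]1[O:11][C@H:9]2[CH:5]=[CH:2][C@:8]1(C(F)(F)F)[C:3](C1CC1)=[CH:10]2>>O=[C:1]=[O:11].FC(F)(F)[c:8]1[cH:2][cH:5][cH:9][cH:10][c:3]1C1CC1`

`O=[C:1]1[O:11][C@H:9]2[CH:5]=[CH:2][C@:8]1(F)[C:3](C1CC1)=[CH:10]2>>O=[C:1]=[O:11].F[c:8]1[cH:2][cH:5][cH:9][cH:10][c:3]1C1CC1`

As drawn, from left to right, either reaction is a retro-Diels-Alder loss of carbon dioxide from the bicyclic adduct of a 2-pyrone and an alkyne.

Same in both, the trifluoromethyl member and the fluoro member: a bicyclic lactone with bridgehead carbons C8 and C9, joined by three bridges of two atoms each. One bridge is the lactone unit: the carbonyl carbon C1 is bonded to C8, and the ring oxygen O11 is bonded to C9. Another bridge is the double bond C2-C5, with C2 on C8 and C5 on C9. The third is the double bond C3-C10, with C3 on C8 and C10 on C9, and C3 carries a cyclopropyl group.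

Two bonds break, C8-C1 and C9-O11, and no new bond forms between atoms that were apart. O11-C1 rises to a double bond, so C1 leaves with both its oxygens as carbon dioxide. The six carbons C8, C2, C5, C9, C10 and C3 already make a ring in the reactant, and that ring is the benzene ring of the second product.

The one change between the members is the group on C8: a trifluoromethyl group in the trifluoromethyl member, a fluorine atom in the fluoro member. It sits directly on a reacting atom, the bridgehead where C8-C1 breaks. In each product that group stays on C8, on the ring position next to the cyclopropyl-bearing C3.

One set of geometries, from B3LYP-D3(BJ)/def2-SVP, serves both kinds of energy, and the harmonic frequencies come from there too; a barrier means, for both members, the height above the reactant at its lowest located minimum; the level B3LYP-D3(BJ)/def2-SVP and the gas phase apply to every barrier here; two barriers that lie 1.0 kcal/mol or less apart count as too close to call; a free energy here means 298.15 K and an ideal gas at 1 atm for every molecule.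

In electronic energy one finds a barrier of 14.2 kcal/mol for the trifluoromethyl member and of 13.0 kcal/mol for the fluoro member; the fluoro member's is the lower by 1.2 kcal/mol.

In free energy the barrier is 12.2 kcal/mol for the trifluoromethyl member and 10.5 kcal/mol for the fluoro member, a gap of 1.7 kcal/mol with the fluoro member as the lower.

The change from electronic energy to free energy moves the trifluoromethyl member's barrier by -2.0 kcal/mol and the fluoro member's by -2.5 kcal/mol; the fluoro member's barrier less the trifluoromethyl member's makes a gap of -1.2 kcal/mol before the change and of -1.7 kcal/mol after, a move of 0.5 kcal/mol.

Over 329 counted pairs, made of 247 reactions of this class, a barrier's move has a median size of 1.9 kcal/mol, a gap's move one of 0.2 kcal/mol, and eight of ten gaps move by no more than 0.4 kcal/mol; where the gap is called in electronic energy, in 129 pairs, the order holds in free energy in 103, turns in none and is too close to call in 26; this pair is among those counted.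

When a further pair of the class is taken up, the gap in free energy is usually found within 0.4 kcal/mol of the gap in electronic energy; a barrier by itself moves by 1.9 kcal/mol in the median, at least twice as far as a gap (0.2 kcal/mol); what is counted is what the change of the kind of energy does to a pair's gap, not the error of the harmonic treatment.

For this pair the gap's move is 0.5 kcal/mol: beyond the 0.4 kcal/mol that covers eight cases of ten; and the order stands: the lower barrier is the fluoro member's in electronic energy and in free energy.

How often such an estimate holds was counted on some computed cases of the class; for further cases it may hold less often.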